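`[CH3:5][OH:8].COC[C:3](C1CCCC1)=[O:4]>>[CH2:5]=[O:8].COC[C@@H:3](C1CCCC1)[OH:4]`

`[CH3:5][OH:8].COC[C:3](CC(C)C)=[O:4]>>[CH2:5]=[O:8].COC[C@H:3](CC(C)C)[OH:4]`

Each of the two reactions drawn here, read from left to right, is an uncatalysed transfer of two hydrogens from an alcohol to a carbonyl group.

Both the cyclopentyl member and the isobutyl member start from the same alcohol, methanol, and from a ketone with a methoxymethyl group on its carbonyl carbon C3. In methanol, C5 carries H5 and O8 carries H8. Two bonds form and two break, alike in both members: H5-C3 and H8-O4 form, while H5-C5 and O8-H8 break. H5 passes from carbon to carbon, and H8 from oxygen to oxygen. In the same step C5-O8 rises to a double bond and C3-O4 drops to a single bond. The one group that is changed is the remaining substituent on C3. In the cyclopentyl member it is a ring of five carbons, bonded through a ring carbon; in the isobutyl member it is a chain bonded through its methylene carbon, whose neighbouring carbon bears two methyl groups. The group therefore sits directly on a reacting atom, C3, which takes up the new bond to the former H5. The products are formaldehyde, with C5 and O8 doubly bonded, and a secondary alcohol in which C3 bears the former H5, the hydroxyl oxygen O4, the methoxymethyl group and the changed group.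

The two barriers have one kind of zero: the separated molecules; the level and the medium stay the same throughout: B3LYP-D3(BJ)/def2-SVP, in the gas phase; a gap is called only where it is larger than 1.0 kcal/mol; both kinds of energy rest on the geometries computed at B3LYP-D3(BJ)/def2-SVP, and the harmonic frequencies are computed there too; 298.15 K and 1 atm, ideal gas, are the conditions of the free energies; at the saddle point the two molecules move as one: of two molecules' translation and rotation only one molecule's is left, and the free energy counts that loss where the electronic energy does not.

In electronic energy, the cyclopentyl member has a barrier of 20.7 kcal/mol and the isobutyl member one of 22.3 kcal/mol, a gap of 1.6 kcal/mol with the cyclopentyl member as the lower.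

In free energy the calculation gives 31.2 kcal/mol for the cyclopentyl member and 32.2 kcal/mol for the isobutyl member, a gap of 1.0 kcal/mol: too close to call.

From electronic energy to free energy the cyclopentyl member's barrier moves by +10.5 kcal/mol and the isobutyl member's by +9.9 kcal/mol: the gap (the isobutyl member's barrier less the cyclopentyl member's) goes from +1.6 kcal/mol to +1.0 kcal/mol and so moves by 0.6 kcal/mol.

With 250 pairs of 226 reactions of this class counted, 9.8 kcal/mol is the median size of a barrier's move and 0.5 kcal/mol that of a gap's; eight of ten gaps move by 0.9 kcal/mol or less; counted over the 136 pairs whose gap is called in electronic energy: the same order in free energy in 110, the other order in none, too close to call in 26; the count holds this pair too.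

If a further pair of this class is in question, the gap in electronic energy carries over to free energy as it is, within 0.9 kcal/mol in eight cases of ten; a barrier by itself moves by 9.8 kcal/mol in the median, at least twice as far as a gap (0.5 kcal/mol); the 0.9 kcal/mol comes from the spread of the gaps' moves and holds nothing of the error of the harmonic treatment.

This pair's gap moves by 0.6 kcal/mol, within the 0.9 kcal/mol that eight of ten keep; the order of the two is called in electronic energy and too close to call in free energy.

How often such an estimate holds was counted on some computed cases of the class; for further cases it may hold less often.

Outside that comparison, on the same geometries, the more reliable ωB97M-V/def2-TZVP gives electronic barriers of 30.0 kcal/mol for the cyclopentyl member and 31.3 kcal/mol for the isobutyl member.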